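Start with what the drawing shows. The reactant `CC[C:7](C)([NH2:4])/[N:1]=[CH:3]/O` has a carbon, C7, with four different neighbours: an ethyl group, a methyl group, the amino nitrogen N4 and the imine nitrogen N1. N1 is doubly bonded to C3, and C3 carries a hydroxyl group and one hydrogen. In the product `CC/[C:7](C)=[N:1]/[CH:3]([NH2:4])O` the amino group has moved across to C3, which now bears the hydroxyl group, the amino group and a hydrogen. With labels the whole step is `CC[C:7](C)(/[N:1]=[CH:3]/O)[NH2:4]>>CC/[C:7](C)=[N:1]/[CH:3](O)[NH2:4]`. The new bond C3-N4 forms. The old bond C7-N4 breaks. The bond C3-N1 drops to a single bond, and C7-N1 rises to a double bond. The reacting atoms C7, N1, C3 and N4 form a ring of four atoms at the transition state.

What would one expect from the drawing alone? The forecaster reasoned that the lone pair on N4 would attack C3 while N1 took up electron density. It thought that the ring of four would be largely built before C7-N4 began to stretch. N1 was then expected to push its new lone pair back toward C7 to make the new double bond. The forecaster argued that the two alkyl groups on C7 would help this second part, because they should stabilise positive character at C7 as N4 leaves. From this it expected the path to run in two stages, a bond-making one and then a bond-breaking one. The forecaster pictured the migrating nitrogen roughly midway between C7 and C3 at the saddle point, so the transition state should be central. A shift through so tight a ring with no outside help should be costly, and the forecaster guessed its barrier on that reasoning.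

Now to the computed path, followed from the reactant end. Two conventions apply throughout: unless something else is named, an energy here is an electronic energy at B3LYP-D3(BJ)/def2-SVP in the gas phase, and a barrier is counted from the minimum at the reactant end of the path. Also, the charges are IAO charges and the bond orders are of Wiberg's kind, in the IAO basis.

The thing to watch is the position of N4 between its two carbons. At the start of the bond changes, 2% into the stretch of the path in which the bonds change, the electronic energy at B3LYP-D3(BJ)/def2-SVP in the gas phase stands at 32.1 kcal/mol above the minimum at the reactant end of the path; C3-N4 is 2.22 Å long (bond order 0.09), C7-N4 is 1.50 Å long (0.96).

Next look at the middle of the stretch and again compare the two bonds to N4. There, 50% into that stretch the energy stands at 57.0 kcal/mol; C3-N4 is 1.64 Å long (bond order 0.72), C7-N4 is 1.70 Å long (0.73).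

How do the two bonds share the work? On the sequence, the blind forecast that C3-N4 would change before C7-N4 along the path holds: along the path C7-N4 lags behind C3-N4. The midpoints of the two changes give the spacing: C3-N4 is half changed at 36% of the stretch of the path in which the bonds change, and C7-N4 is half changed at 63% of that stretch.

Is there a pause between making and breaking? The blind forecast that the path would run in two stages does not hold: the path runs in one stage.

Where does the top of the hill lie? In the calculation, the transition state comes at 58% of the stretch of the path in which the bonds change. As to its character, the blind forecast that the transition state would be central holds: judged by how far the bond changes have come, the transition state is central.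

What remains is the height. The path's summit corresponds to a barrier in electronic energy above the minimum at the reactant end of the path at B3LYP-D3(BJ)/def2-SVP in the gas phase that comes to 57.9 kcal/mol. A single-point check on the same geometries yields a barrier in electronic energy above the minimum at the reactant end of the path at ωB97M-V/def2-TZVP//B3LYP-D3(BJ)/def2-SVP in the gas phase that comes to 56.5 kcal/mol. Regarding that height, the blind forecast of 38.0 kcal/mol for the barrier in electronic energy above the minimum at the reactant end of the path at B3LYP-D3(BJ)/def2-SVP in the gas phase came out 19.9 kcal/mol too low.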